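`CC(C)(C)/[CH:1]=[CH:6]/[CH2:5][SiH:4](C)C>>CC(C)(C)[C@H:1]([SiH:4](C)C)[CH:6]=[CH2:5]`

`C[SiH:4](C)[CH2:5]/[CH:6]=[CH:1]/c1ccccc1Cl>>C[SiH:4](C)[C@@H:1](c1ccccc1Cl)[CH:6]=[CH2:5]`

As drawn, from left to right, either reaction is a 1,3-silyl shift of an allylsilane.

What stays the same in both reactions is the reacting chain: the silicon atom Si4 carries two methyl groups and one hydrogen and is bonded to the methylene carbon C5, C5 is bonded to C6, and C6 is joined to C1 by a double bond. Each reactant is an internal alkene with the silylmethyl unit on C6 and one other group on C1. In the tert-butyl member and the 2-chlorophenyl member alike, Si4-C1 forms and Si4-C5 breaks, while C5-C6 rises to a double bond and C6-C1 drops to a single bond. The one group that is changed is the group on C1: a tert-butyl group in the tert-butyl member and a 2-chlorophenyl group in the 2-chlorophenyl member, whose ring bears chlorine on the carbon next to the one bonded to C1. This group sits directly on a reacting atom, and none of its own bonds forms or breaks. Each product is a terminal alkene: C5 is now the methylene end of a vinyl group, and C1 is a stereocentre bearing that vinyl group, the dimethylsilyl group, one hydrogen and the varied group.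

Both members' barriers are counted from the reactant at its lowest located minimum; a gap is called only where it is larger than 1.0 kcal/mol; the geometries come from the gas phase for both media; every barrier below is an electronic energy at B3LYP-D3(BJ)/def2-SVP.

For the tert-butyl member the barrier in the gas phase is 52.1 kcal/mol, for the 2-chlorophenyl member it is 46.4 kcal/mol; the gap is 5.7 kcal/mol, and the lower barrier is the 2-chlorophenyl member's.

The tert-butyl member comes to a barrier of 51.9 kcal/mol in a conductor-like polarizable continuum model of toluene, the 2-chlorophenyl member to one of 45.7 kcal/mol; between the two lies a gap of 6.2 kcal/mol, the 2-chlorophenyl member being the lower.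

Between the gas phase and the conductor-like model of toluene the two barriers move by -0.2 kcal/mol (the tert-butyl member) and -0.7 kcal/mol (the 2-chlorophenyl member); the gap, the 2-chlorophenyl member's barrier less the tert-butyl member's, goes from -5.7 kcal/mol to -6.2 kcal/mol: a move of 0.5 kcal/mol.

Taking the counted pairs of the class together, 257 pairs of 198 reactions, a gap moves by 0.2 kcal/mol in the median where a barrier moves by 0.6 kcal/mol (sizes alone), and by 0.5 kcal/mol or less in eight pairs of ten; among the 166 pairs with a called gap in the gas phase the order is the same in the conductor-like model of toluene for 162, the other way round for none and too close to call for 4; this pair is among those counted.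

When a further pair of the class is taken up, the gap in the conductor-like model of toluene is usually found within 0.5 kcal/mol of the gap in the gas phase; a barrier by itself moves by 0.6 kcal/mol in the median, at least twice as far as a gap (0.2 kcal/mol); these numbers leave aside how near the continuum model comes to the truth.

This pair's own move of the gap, 0.5 kcal/mol, lies within the 0.5 kcal/mol that covers eight cases of ten; and the order stands: the lower barrier is the 2-chlorophenyl member's in the gas phase and in the conductor-like model of toluene.

How often such an estimate holds was counted on some computed cases of the class; for further cases it may hold less often.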